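Look with me at `CC(Cl)=[C:7]=[O:4].CC(C)[C:8](C)=[C:2]=O>>C/C(Cl)=[C:7]1\[O:4][C:2](=O)[C@@:8]1(C)C(C)C`. What sits on the reacting atoms? On the left you have two ketenes. In one, the central carbon C7 carries the oxygen O4, and next to C7 stands a carbon bearing chlorine and a methyl group. In the other, the central carbon C2 carries an unlabelled oxygen, and its neighbour C8 bears a methyl group and an isopropyl group.

Which atoms end up joined? Trace the product from C7. You find C7 bonded to O4, O4 bonded to C2, C2 bonded to C8, and C8 bonded back to C7. That closes a four-membered ring in the product. Which ketene supplies what? The chlorine-bearing ketene supplies C7 and O4, and the other one supplies C8 and C2.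

What has to change to get there? Two bonds form: C8-C7 and C2-O4. C8-C2 drops to a single bond. C7-O4 drops to a single bond. No bond breaks as drawn, and every atom of both ketenes stays in the product. So one ketene gives up its carbon-oxygen double bond, and the other gives up its carbon-carbon double bond.

And what stays? The double bond from C7 to the chlorine-bearing carbon survives, now outside the ring. C2 keeps its own oxygen as a carbonyl group, while O4 has become the ring oxygen. The ring carbon C8 now carries four different neighbours: the methyl group, the isopropyl group, C7 and C2.

How high is the pass between the two ketenes and this ring?

Each number in a solvent rests on single points at the gas-phase geometries, in electronic energy at B3LYP-D3(BJ)/def2-SVP, and is set against the gas phase; the barrier is counted from the complex of the two partners; up to 0.5 kcal/mol counts as about the same. For this step the calculation finds a barrier of 18.4 kcal/mol in the gas phase. The conductor-like model lowers the barrier by 4.5 kcal/mol in acetonitrile and lowers it by 2.4 kcal/mol in toluene. SMD lowers the barrier by 4.0 kcal/mol in acetonitrile and lowers it by 1.4 kcal/mol in toluene. Between the conductor-like model and SMD the barrier differs most for toluene: by 1.0 kcal/mol, SMD's being the higher. The charges are IAO charges. The labelled atoms are, as drawn, the two central ketene carbons C7 and C2, the ketene oxygen O4 and the carbon C8 bearing the methyl and isopropyl groups; at them C8-C7 and C2-O4 form, C8-C2 drops to a single bond and C7-O4 drops to a single bond. Signs aside, the labelled atoms bear 0.15 e more charge at the transition state than at the reactant end of the path. Take 100 steps computed alike whose labelled atoms bear over 0.10 e more charge, signs aside, at the transition state: acetonitrile in the conductor-like model lowers the barrier in 71 of them, leaves it about the same in 20 and raises it in 9; this step is among the 71 with the lower barrier; in SMD acetonitrile lowers this step's barrier.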